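Start with what the drawing shows. The reactant `[H]/N=C(/C)N(C)[C:4](=[O:3])O` has a carbonyl carbon, C4, that carries three neighbours: the doubly bonded oxygen O3, a hydroxyl group, and a nitrogen bearing a methyl group. That nitrogen is in turn attached to the carbon of an imine unit, which has a methyl group of its own. The partner is dihydrogen, `[H][H]`, with its two atoms named Ha and Hb. The product is a single molecule, `[H]/N=C(/C)N(C)[CH:4](O)[OH:3]`, in which C4 has four single bonds.

Setting reactant and product side by side gives the list of changes. C4-Hb forms. O3-Ha forms. Ha-Hb breaks. C4-O3 drops to a single bond. The four reacting atoms make up a ring of four atoms at the saddle point.

What would one make of this from the structures alone? The forecaster reasoned that dihydrogen has neither lone pairs nor a low empty orbital for the carbonyl group to engage. It expected poor overlap in the tight ring, so that the hydrogen molecule would have to be largely broken before either new bond could repay anything. The forecaster argued that the hydroxyl group and the nitrogen on C4 both feed electron density into the carbonyl group, and it reasoned that this would make the carbon a reluctant taker of hydride. The forecaster thought that the imine unit adds further delocalisation. From all this it expected a costly step, with the barrier above that of a simple aldehyde. For the geometry it expected a moderately stretched Ha-Hb and an O3-Ha contact still long. It also guessed that the breaking bond would be further along than O3-Ha.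

Now the picture at the saddle point. The calculation gives lengths of 2.00 Å for C4-Hb and 1.07 Å for O3-Ha and 1.34 Å for Ha-Hb at the transition state. On the oxygen side of the ring: the forecast of 1.35 Å for O3-Ha came out 0.28 Å too long. On the dihydrogen itself: the forecast of 1.05 Å for Ha-Hb came out 0.29 Å too short.

How far has each bond come? A word on the yardstick: bond orders are Wiberg bond orders in the IAO basis and charges are IAO charges, at B3LYP-D3(BJ)/def2-SVP on the data set's geometries. On the two new bonds: at the transition state, C4-Hb is less advanced than O3-Ha, and the bond order of O3-Ha at the transition state, 0.54, is larger than that of C4-Hb, 0.17. In shares of the whole change, C4-Hb has made 19% of its change in bond order at the transition state, while O3-Ha has made 64% of its change in bond order. For the bond in dihydrogen, Ha-Hb has made 75% of its change in bond order. On Ha-Hb against O3-Ha: the blind forecast that Ha-Hb would be further along than O3-Ha at the transition state has the numbers leaning in its favour: they put Ha-Hb ahead, though not by enough on every measure for a firm call. Over the whole ring, the three forming and breaking bonds have made 52% of their change in bond order on average at the transition state, and the transition state is central.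

Which end of the dihydrogen carries the electrons at this point? The calculation puts -0.50 e on Hb at the transition state and 0.30 e on Ha. The carbonyl atoms facing them carry -0.55 e on O3 and 0.61 e on C4.

That leaves the energies, and the convention comes before them: unless something else is named, an energy here is an electronic energy at B3LYP-D3/TZVP in the gas phase, and a barrier is counted from the separate reactants, each as the data set optimised it on its own. The RGD1 data set gives the energies, at B3LYP-D3/TZVP; ours, on the set's geometries, are the bond orders and charges, at B3LYP-D3(BJ)/def2-SVP; the set assigned the saddle point to this reaction with a trained classifier, and it reports no path followed from it at a DFT level. For the addition the calculation gives a 72.0 kcal/mol barrier in electronic energy at B3LYP-D3/TZVP in the gas phase (above the separate reactants, each as the data set optimised it on its own). On the height of that climb: the blind forecast of 78.0 kcal/mol for the barrier in electronic energy at B3LYP-D3/TZVP in the gas phase (above the separate reactants, each as the data set optimised it on its own) came out 6.0 kcal/mol too high. Comparing the two sides, the calculation gives a reaction energy of 1.8 kcal/mol in electronic energy at B3LYP-D3/TZVP in the gas phase (between the molecules of the two sides, each as the data set optimised it on its own). For the way back, with the product giving up dihydrogen, the calculation gives a reverse barrier in electronic energy at B3LYP-D3/TZVP in the gas phase (above the product as the data set optimised it on its own) that comes to 70.2 kcal/mol.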